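At the sight of `[C:7](=[O:6])(C)[O:4][C@@:9]1(C(F)(F)F)[CH2:3]C(=NN1S(=O)(=O)c1ccc(cc1)C)C>>[OH:6][C:7](C)=[O:4].FC(F)([c:9]1n(S(=O)(=O)c2ccc(cc2)C)nc(C)[cH:3]1)F` the forecaster pictured an ion-pair-like transition state with positive charge on C9 and negative charge on the acetate. In kind, the step is a loss of acetic acid from an acetate. In the reactant a five-membered ring carries the trifluoromethyl group and the acetate on C9, the sulfonyl group on the ring nitrogen bonded to C9, and H3 on C3. O6-H3 forms, O4-C9 and C3-H3 break, C7-O6 falls to a single bond, C7-O4 turns into a double bond, and C9-C3 gains double-bond character.

The forecaster assumed that O4-C9 would stretch ahead of the proton transfer. The forecaster reasoned that the trifluoromethyl group on C9 would strongly oppose positive charge. The sulfonyl group should largely remove the donating power of the ring nitrogen lone pair. Both effects should raise the barrier and resist heterolysis. The forecaster reasoned that the gas phase would give such charges no stabilisation. Against this, the forecaster thought H3 would be unusually acidic next to the imine carbon. The forecaster expected a strongly exothermic step to the product ring, and some of that stabilisation should be felt at the saddle point. Acetate should also be a decent leaving group. The forecaster inferred one value for the barrier from this balance. The forecaster expected O4-C9 to be stretched at the transition state, and the trifluoromethyl group might keep it from stretching further. With H3 so acidic, the proton should stand roughly central between C3 and O6, which would fix the length of the forming O6-H3 bond.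

Both geometries and energies stem from a neural network potential named OrbMol v2. The potential mimics ωB97M-V/def2-TZVPD. Each electronic energy includes a correction from a small network trained on related steps at the potential's target DFT level. Barriers start from the minimum at the start of the path, in gas-phase electronic energy. For the height of this step the calculation gives a 34.7 kcal/mol barrier. The blind forecast of 40.0 kcal/mol for the barrier lies 5.3 kcal/mol over the calculated value. The step also has a reaction energy of -12.1 kcal/mol from one end of the path to the other, the products staying together as one complex. The barrier rests on one initial conformer.

The Wiberg bond orders were taken from GFN2-xTB. In the acetate unit the computed structure shows a bond order of 1.47 for C7-O6 at the saddle beside a bond order of 1.43 for C7-O4. The ring contributes a bond order of 1.13 for C9-C3. The carbon side of H3 shows C3-H3 at 1.09 Å at the path's start and C3-H3 measuring 1.23 Å at the saddle point. This bond also carries a bond order of 0.58 for C3-H3. The oxygen side of H3 has a bond order of 0.25 for O6-H3 and O6-H3 measuring 1.43 Å at the saddle. The forecast of 1.28 Å for O6-H3 is 0.15 Å shorter than the calculated value. The acetic acid shows O6-H3 at 0.99 Å at the product end. The leaving oxygen on C9 shows O4-C9 of length 1.43 Å in the path's first minimum. Its bond to C9 has a bond order of 0.27 for O4-C9 at the saddle point and O4-C9 measuring 2.05 Å at the transition state. The forecast of 2.20 Å for O4-C9 is 0.15 Å longer than the calculated value. The electronic energies contain no zero-point energy, and a hydrogen moves in this step. Not drawn is a hydrogen bond at the end, from the former H3 to a ring nitrogen.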